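You asked: how high is the barrier of this step, and what exactly does that number mean?

Start with the drawing, `O=[N+]([O-])c1cc[c:2]([O:6]/[CH:4]=[N:3]/c2ccccc2)cc1>>O=[N+]([O-])c1cc[c:2]([N:3](c2ccccc2)[CH:4]=[O:6])cc1`, and with what sits on the reacting atoms. C2 is a ring carbon with a nitro group para to it, and it carries O6. O6 is joined to C4, a carbon with one hydrogen. C4 is double-bonded to N3, which bears a phenyl ring. On the right, C2 is bonded to N3, so N3 carries both rings and C4, and O6 stands on C4 alone. The C2-N3 bond forms and the C2-O6 bond breaks; O6-C4 rises to a double bond and C4-N3 drops to a single bond.

As drawn, from left to right, this step is a Chapman rearrangement.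

The forecaster pictured N3 attacking C2 with its lone pair in a tight cyclic geometry. The forecaster reasoned that the nitro group should ease this attack by taking up negative charge in the ring. It reasoned that poor overlap in that geometry should work against the nitro group. The forecaster judged that a carbon-oxygen double bond with a carbon-nitrogen single bond should be a more stable pairing than a carbon-nitrogen double bond with an aryl-oxygen single bond. It concluded that the step should run downhill.

A barrier needs a definition before it gets a number. Energies are given in electronic energy at ωB97M-V/def2-TZVP//B3LYP-D3(BJ)/def2-SVP in the gas phase, unless something else is named, and a barrier is counted from the reactant at its lowest located minimum. For this step the calculation arrives at a barrier in electronic energy above the reactant at its lowest located minimum at ωB97M-V/def2-TZVP//B3LYP-D3(BJ)/def2-SVP in the gas phase that comes to 40.4 kcal/mol. The blind forecast of 33.0 kcal/mol for the barrier in electronic energy above the reactant at its lowest located minimum at ωB97M-V/def2-TZVP//B3LYP-D3(BJ)/def2-SVP in the gas phase was 7.4 kcal/mol too low.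

That number belongs to one level of theory, so let us set it beside the others. Keeping the structures of the saddle point and of the minima on both sides as B3LYP-D3(BJ)/def2-SVP gave them, the barrier in electronic energy above the reactant at its lowest located minimum in the gas phase is 40.7 kcal/mol at B3LYP-D3(BJ)/def2-SVP, 39.6 kcal/mol at B3LYP-D3(BJ)/def2-TZVP, 43.7 kcal/mol at M06-2X/6-31G(d) and 40.4 kcal/mol at ωB97M-V/def2-TZVP. Now take the level of the geometries as the reference. In electronic energy in the gas phase, the change from B3LYP-D3(BJ)/def2-SVP to B3LYP-D3(BJ)/def2-TZVP//B3LYP-D3(BJ)/def2-SVP lowers the barrier, counted from the reactant at its lowest located minimum, by 1.1 kcal/mol. Against the same reference, in electronic energy in the gas phase, the change from B3LYP-D3(BJ)/def2-SVP to M06-2X/6-31G(d)//B3LYP-D3(BJ)/def2-SVP raises the barrier, counted from the reactant at its lowest located minimum, by 3.0 kcal/mol.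

The medium comes last, with two continuum models for each of two solvents. Going from the gas phase to a conductor-like polarizable continuum model of toluene at B3LYP-D3(BJ)/def2-SVP, in electronic energy, lowers the barrier, counted from the reactant at its lowest located minimum, by 2.5 kcal/mol. Likewise, going from the gas phase to the SMD (solvation model based on density) continuum model of toluene at B3LYP-D3(BJ)/def2-SVP, in electronic energy, lowers the barrier, counted from the reactant at its lowest located minimum, by 2.4 kcal/mol. Acetonitrile gets the same treatment. Going from the gas phase to a conductor-like polarizable continuum model of acetonitrile at B3LYP-D3(BJ)/def2-SVP, in electronic energy, lowers the barrier, counted from the reactant at its lowest located minimum, by 4.7 kcal/mol. Likewise, going from the gas phase to the SMD (solvation model based on density) continuum model of acetonitrile at B3LYP-D3(BJ)/def2-SVP, in electronic energy, lowers the barrier, counted from the reactant at its lowest located minimum, by 5.0 kcal/mol.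

That leaves the place where the step leads. The path closes with a reaction energy in electronic energy between the minima at the two ends of the path at ωB97M-V/def2-TZVP//B3LYP-D3(BJ)/def2-SVP in the gas phase that comes to -17.5 kcal/mol. The minima also show a reaction energy in electronic energy between the minima at the two ends of the path at B3LYP-D3(BJ)/def2-SVP in the gas phase that comes to -18.0 kcal/mol. The two sides show a reaction energy in electronic energy between the separate, relaxed molecules of the two sides at ωB97M-V/def2-TZVP//B3LYP-D3(BJ)/def2-SVP in the gas phase that comes to -17.5 kcal/mol. The blind forecast of -17.0 kcal/mol for the reaction energy in electronic energy between the separate, relaxed molecules of the two sides at ωB97M-V/def2-TZVP//B3LYP-D3(BJ)/def2-SVP in the gas phase was 0.5 kcal/mol too high, which counts as a hit.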